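At the reactant end of the path stand the azide `Fc1ccc([N:6]=[N+:7]=[N-:9])cc1` and the cyano compound `CCS(=O)(=O)[C:8]#[N:1]`, each with its bonds as drawn. The azide is a chain of three nitrogen atoms. N6 holds the aromatic ring, which has a fluorine atom on the ring carbon opposite N6. N6 is drawn with a double bond to N7, and N7 with a double bond to N9. N7 carries a formal positive charge, N9 a formal negative one. In the partner, C8 holds the sulfur of the ethylsulfonyl group and is joined to N1 by a triple bond.

The step as drawn is `Fc1ccc([N:6]=[N+:7]=[N-:9])cc1.CCS(=O)(=O)[C:8]#[N:1]>>CCS(=O)(=O)[c:8]1[n:6](-c2ccc(F)cc2)[n:7][n:9][n:1]1`. As drawn, from left to right, this step is a 1,3-dipolar cycloaddition of an organic azide to a cyano group.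

The drawn product carries a five-membered ring of one carbon and four nitrogen atoms. Two bonds form: N6-C8 and N9-N1. Each joins an end of the azide chain to an atom of the cyano group. In the product, C8 is bonded to N6 and N1 and holds the sulfur, N9 is bonded to N7 and N1, and the fluorinated ring stays on N6.

To follow these two bonds along the path, a convention comes in. The level is B3LYP-D3(BJ)/def2-SVP in the gas phase, the energies are given in electronic energy and a barrier is counted from the complex of the two partners, unless something else is named. Also, by bond order is meant the Wiberg bond order in the IAO basis. How far apart are N6 and C8, and N9 and N1, near the start of the stretch in which these bonds change? In the calculation, once 3% of the stretch of the path in which the bonds change lies behind, the electronic energy at B3LYP-D3(BJ)/def2-SVP in the gas phase has come to 8.9 kcal/mol above the complex of the two partners; N6-C8 measures 2.30 Å (bond order 0.11), N9-N1 measures 2.62 Å (0.05).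

Where does the transition state lie? 42% of the stretch of the path in which the bonds change lies before the transition state.

Is that transition state early or late? Early or late is judged here by the bond orders: on average the two forming bonds have come 28% of their way at the transition state (early under 40%, late over 60%), which makes it early; the place on the way, in per cent of the stretch, is a second measure. Along the path the bonds change in one stage.

How high is the transition state? The climb comes to a 17.5 kcal/mol barrier at B3LYP-D3(BJ)/def2-SVP in the gas phase, in electronic energy, above the complex of the two partners, set beside a 21.9 kcal/mol barrier at ωB97M-V/def2-TZVP//B3LYP-D3(BJ)/def2-SVP in the gas phase, in electronic energy, above the complex of the two partners.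

What do N6-C8 and N9-N1 look like on the far side of the transition state, and where does the energy stand there? Once 77% of the stretch of the path in which the bonds change lies behind, the electronic energy at B3LYP-D3(BJ)/def2-SVP in the gas phase has come to 1.4 kcal/mol below the complex of the two partners; N6-C8 measures 1.46 Å (bond order 1.01), N9-N1 measures 1.81 Å (0.81).

Then, from the point at 77% of that stretch the energy has 29.1 kcal/mol yet to fall to the minimum at the product end of the path. The calculation gives a reaction energy of -30.5 kcal/mol at B3LYP-D3(BJ)/def2-SVP in the gas phase, in electronic energy, between the minima at the two ends of the path.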